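What sits at the reacting atoms can be read off the drawing: `[CH:2]#[N+:8][CH2-:1].CC(=O)OCC[C:9]#[CH:3]>>CC(=O)OCC[C:9]1=[CH:3][CH:2]=[N:8][CH2:1]1`.

The step drawn here, read from left to right, is a 1,3-dipolar cycloaddition of a nitrile ylide to an alkyne.

What sits at the two ends of the ylide? C2 carries one hydrogen and is triply bonded to N8, which bears the formal positive charge. C1 is a methylene end with the formal negative charge, singly bonded to N8.

What sits at the two alkyne carbons? C3 is the terminal carbon and carries one hydrogen. C9 carries a chain of two methylene groups, and this chain ends at the oxygen of an acetate ester.

Which bonds are new? C2-C3 forms between the hydrogen-bearing ylide carbon and the terminal alkyne carbon. C1-C9 forms between the methylene end and the chain-bearing alkyne carbon.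

What else is new in the product? It holds a five-membered ring with one nitrogen. In that ring, C3-C9 is a double bond where the alkyne had a triple bond, the carbon-nitrogen triple bond of the ylide is now a double bond, and the formal charges are gone.

Both barriers are electronic energies in the gas phase, counted from the separated molecules, on geometries from B3LYP-D3(BJ)/def2-SVP.

From B3LYP/def2-SVP to B3LYP-D3(BJ)/def2-SVP this step's barrier goes from 12.1 kcal/mol to 7.1 kcal/mol: by -5.0 kcal/mol.

Among the 143 steps of its class computed alike the median move is -6.3 kcal/mol; between -9.1 kcal/mol and -5.2 kcal/mol lie eight of ten: this step lies over the upper end of that span.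

Take the barrier at B3LYP/def2-SVP of a next step computed alike and add the median of its class; the barrier at B3LYP-D3(BJ)/def2-SVP should lie within 2.8 kcal/mol of that: of the steps counted, eight of ten or more bear that out.

Two distances for this step: 5.0 kcal/mol between its barriers at B3LYP/def2-SVP and at B3LYP-D3(BJ)/def2-SVP as they stand, 1.3 kcal/mol once the median is added (5.8 kcal/mol): the latter is within the allowance; the allowance is the longer of the span's two sides from the median, so a step beyond the end nearer the median can still lie within the allowance.

This step belongs to the 143 steps counted.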